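Which bonds have to be made and which have to be given up in `C[CH:7]=[N+:1]=[N-:9].CS/[CH:3]=[CH:6]/C>>CS[C@@H:3]1[N:9]=[N:1][C@H:7](C)[C@H:6]1C`? C7-C6 forms and N9-C3 forms. C7-N1 drops to a single bond, and C6-C3 drops to a single bond. C7 is the methyl-bearing carbon of the left-hand molecule, and it joins C6, the methyl-bearing carbon of the right-hand molecule. N9, the end nitrogen, joins C3, the carbon that carries the sulfur. The drawn product has a five-membered ring of C3, N9, N1, C7 and C6, with N9 and N1 joined by a double bond, and the formal charges on N1 and N9 are gone.

The step drawn here, read from left to right, is a 1,3-dipolar cycloaddition of a diazo compound to an alkene.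

At the saddle point the reacting atoms form a ring of five atoms. That saddle point and the minima on both sides were optimised at B3LYP-D3(BJ)/def2-SVP, and every other level here is a single point on those geometries. What has to be known? How high is the barrier of this step at each level, and how far does the number differ from level to level? Before any number, one convention: unless the sentence names something else, read every energy as electronic energy at B3LYP-D3(BJ)/def2-SVP in the gas phase and every barrier as measured from the separated molecules.

The differences come ahead of the barriers themselves, each counted from the geometry's own level. What does a change of basis set alone do? Going from B3LYP-D3(BJ)/def2-SVP to B3LYP-D3(BJ)/6-31G(d)//B3LYP-D3(BJ)/def2-SVP, in electronic energy in the gas phase, lowers the barrier, counted from the separated molecules, by 1.1 kcal/mol. What does a change of both functional and basis set do? Going from B3LYP-D3(BJ)/def2-SVP to PBE0-D3(BJ)/def2-TZVP//B3LYP-D3(BJ)/def2-SVP, in electronic energy in the gas phase, raises the barrier, counted from the separated molecules, by 1.6 kcal/mol. The same question goes to a further pairing of functional and basis set. Going from B3LYP-D3(BJ)/def2-SVP to M06-2X/def2-TZVP//B3LYP-D3(BJ)/def2-SVP, in electronic energy in the gas phase, raises the barrier, counted from the separated molecules, by 5.6 kcal/mol. One more such pairing still needs checking. Going from B3LYP-D3(BJ)/def2-SVP to ωB97M-V/def2-TZVP//B3LYP-D3(BJ)/def2-SVP, in electronic energy in the gas phase, raises the barrier, counted from the separated molecules, by 4.1 kcal/mol. The last level to test shares its basis set with the starting level. Going from B3LYP-D3(BJ)/def2-SVP to ωB97X-D/def2-SVP//B3LYP-D3(BJ)/def2-SVP, in electronic energy in the gas phase, raises the barrier, counted from the separated molecules, by 3.5 kcal/mol.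

Now the barriers, in that same order. The starting value is a 10.3 kcal/mol barrier in electronic energy above the separated molecules at B3LYP-D3(BJ)/def2-SVP in the gas phase. Next comes a 9.2 kcal/mol barrier in electronic energy above the separated molecules at B3LYP-D3(BJ)/6-31G(d)//B3LYP-D3(BJ)/def2-SVP in the gas phase. The step also carries an 11.9 kcal/mol barrier in electronic energy above the separated molecules at PBE0-D3(BJ)/def2-TZVP//B3LYP-D3(BJ)/def2-SVP in the gas phase. The calculation then assigns it a 15.9 kcal/mol barrier in electronic energy above the separated molecules at M06-2X/def2-TZVP//B3LYP-D3(BJ)/def2-SVP in the gas phase. For the next pairing, the saddle point has a 14.4 kcal/mol barrier in electronic energy above the separated molecules at ωB97M-V/def2-TZVP//B3LYP-D3(BJ)/def2-SVP in the gas phase. Last stands a 13.8 kcal/mol barrier in electronic energy above the separated molecules at ωB97X-D/def2-SVP//B3LYP-D3(BJ)/def2-SVP in the gas phase.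

A barrier leaves open where the two ends of the path lie relative to each other. How large is the reaction energy, level by level? The geometry's own level assigns the step a reaction energy that comes to -35.0 kcal/mol in electronic energy between the separate, relaxed molecules of the two sides at B3LYP-D3(BJ)/def2-SVP in the gas phase. Next comes a reaction energy that comes to -38.6 kcal/mol in electronic energy between the separate, relaxed molecules of the two sides at B3LYP-D3(BJ)/6-31G(d)//B3LYP-D3(BJ)/def2-SVP in the gas phase. The step also has a reaction energy that comes to -40.0 kcal/mol in electronic energy between the separate, relaxed molecules of the two sides at PBE0-D3(BJ)/def2-TZVP//B3LYP-D3(BJ)/def2-SVP in the gas phase. The calculation then yields a reaction energy that comes to -37.0 kcal/mol in electronic energy between the separate, relaxed molecules of the two sides at M06-2X/def2-TZVP//B3LYP-D3(BJ)/def2-SVP in the gas phase. For the next pairing there is a reaction energy that comes to -41.1 kcal/mol in electronic energy between the separate, relaxed molecules of the two sides at ωB97M-V/def2-TZVP//B3LYP-D3(BJ)/def2-SVP in the gas phase. Last stands a reaction energy that comes to -41.6 kcal/mol in electronic energy between the separate, relaxed molecules of the two sides at ωB97X-D/def2-SVP//B3LYP-D3(BJ)/def2-SVP in the gas phase.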